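A: Start from the drawn reactant, `N=C1O[CH2:1][CH2:4][O:7]1`. It is a ring of five atoms: two ring oxygens flank a carbon that carries an exocyclic imine nitrogen, and the two methylene carbons, C1 and C4, close the ring between those oxygens. C4 is bonded to O7 and bears H4. C1 is bonded to the other ring oxygen.

B: And the product, `[H]/N=C(\OC)[O+]=[CH-]`?

A: It is an open chain. C1 has become a methyl group on its oxygen. C4 stays on O7, drawn with a formal negative charge beside a formal positive charge on O7. With labels the step is `N=C1O[CH2:1][CH2:4][O:7]1>>[H]/N=C(\O[CH3:1])[O+:7]=[CH-:4]`.

B: Then which bonds have to change?

A: C4-C1 breaks, which opens the ring. C4-H4 breaks and C1-H4 forms, so the hydrogen goes over to the neighbouring carbon. At the saddle point the reacting atoms C1, C4 and H4 form a ring of three atoms.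

B: Where do the geometries come from?

A: The saddle point and the minima on both sides were optimised at B3LYP-D3(BJ)/def2-SVP. The other levels are single points on those geometries.

B: Then what is open is this. How high is the barrier, and how much does the number move when the level changes? State the convention before any energy.

A: For the energies, what follows is electronic energy at B3LYP-D3(BJ)/def2-SVP in the gas phase wherever nothing else is named, with each barrier counted from the minimum at the reactant end of the path.

B: Begin with the dispersion term. What does it do to the climb?

A: The calculation gives a direct answer: at B3LYP-D3(BJ)/def2-SVP, in electronic energy, the D3(BJ) dispersion term moves the barrier, counted from the minimum at the reactant end of the path, by 0.4 kcal/mol, which counts as about the same.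

B: And going to the other level with the other basis set?

A: There, set against B3LYP-D3(BJ)/def2-SVP, M06-2X/def2-TZVP//B3LYP-D3(BJ)/def2-SVP raises the barrier, counted from the minimum at the reactant end of the path, by 3.4 kcal/mol, both in electronic energy in the gas phase.

B: Now the barriers themselves, in the same order of levels.

A: By the calculation, with the saddle point and the minima on both sides kept as optimised at B3LYP-D3(BJ)/def2-SVP, the barrier in electronic energy above the minimum at the reactant end of the path in the gas phase comes to 93.0 kcal/mol at B3LYP-D3(BJ)/def2-SVP, 93.4 kcal/mol at B3LYP/def2-SVP and 96.4 kcal/mol at M06-2X/def2-TZVP.

B: What does the opened chain cost against the ring, at the geometry's own level?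

A: The calculation gives a 76.5 kcal/mol reaction energy in electronic energy between the minima at the two ends of the path at B3LYP-D3(BJ)/def2-SVP in the gas phase.

B: And with the dispersion term left out?

A: That single point yields a 76.2 kcal/mol reaction energy in electronic energy between the minima at the two ends of the path at B3LYP/def2-SVP//B3LYP-D3(BJ)/def2-SVP in the gas phase.

B: And at the remaining level?

A: The calculation gives a 77.9 kcal/mol reaction energy in electronic energy between the minima at the two ends of the path at M06-2X/def2-TZVP//B3LYP-D3(BJ)/def2-SVP in the gas phase.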